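`ClC[C:7](CCl)=[O+:4][O-:9].C[OH:1]`

Two chloromethyl groups sit on C7, and each chlorine stands on the carbon next to C7. As drawn, these two groups are identical. The third substituent of C7 is O4, joined to it by a double bond; O4 bears a formal positive charge and carries O9, which bears a formal negative charge and ends the chain. No hydrogen sits on C7, O4 or O9 in this molecule. The other molecule is methanol, in which O1 bears a methyl group and H1. The reaction as drawn is `ClC[C:7](CCl)=[O+:4][O-:9].C[OH:1]>>C[O:1][C:7](CCl)(CCl)[O:4][OH:9]`. As drawn, from left to right, this step is a gas-phase addition of the O-H bond of a single water or alcohol molecule across a carbonyl oxide.

The carbonyl oxide `[O-:9][O+:4]=[C:7](CCl)CCl` presents three atoms in a row, C7, O4 and O9, and the alcohol `C[OH:1]` presents the bond O1-H1. Three of the drawn bonds form or break in this step. C7-O1 forms, and it joins the alcohol oxygen to the carbon that carries the two chloromethyl groups. O1-H1 breaks. O9-H1 forms, and it places the hydrogen on the terminal oxygen of the carbonyl oxide. Beside these three, C7-O4 drops to a single bond. The oxygen-oxygen link is drawn single on both sides.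

The product `C[O:1][C:7](CCl)(CCl)[O:4][OH:9]` carries no formal charges. Its C7 holds four single bonds: to O1, to O4 and to the two chloromethyl carbons. The bonds within the two chloromethyl groups and the methyl group are drawn alike on both sides. In the product O1 bears the methyl group and C7, O4 bridges C7 and O9, and O9 bears the former H1. The carbon C7 thus carries a methoxy group and a hydroperoxy group beside its two chloromethyl groups.

How far a bond has come means the share that it has made of its change in Wiberg bond order between the path's two ends; energies are electronic, at B3LYP-D3(BJ)/def2-SVP, in the gas phase, counted from the complex of the two partners. The barrier comes to 6.5 kcal/mol, the reaction energy to -33.2 kcal/mol. At the saddle point C7-O1 measures 2.03 Å (bond order 0.31), O9-H1 measures 1.48 Å (bond order 0.26) and O1-H1 measures 1.07 Å (bond order 0.62). On the mean the three forming and breaking bonds have come 25% of their way at the saddle point; the 79 steps of its class computed alike show a median of 27%, eight of ten between 20% and 32%: this step lies inside that span. Of these steps the half with a reaction energy of -31.0 kcal/mol or under has its saddle points at a median of 23%, the other half at 29%: in this class the bonds have come less far at the saddle points of the more downhill steps; this step is of the more downhill half. The 167 classes computed alike, cut in three by their median reaction energies: in the most downhill third (-107.9 kcal/mol to -35.0 kcal/mol) the classes' saddle points lie at a median of 26%, in the middle third at 39%, in the third at the uphill end (-7.8 kcal/mol to +38.4 kcal/mol) at 51%; this step's class, at -31.0 kcal/mol, is of the middle third; for related steps textbooks know this direction, the more downhill the earlier the saddle point, as the Hammond postulate. A next step of this step's class has 7 points to allow for around the class's median: eight of ten or more of its steps keep within that; less far the more downhill that next step is.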